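The step to look at is `CO[C:3]1=[N:6][C@H:8](c2cccc(F)c2)[CH2:1]1>>CO[C:3](/[N:6]=[CH:8]/c1cccc(F)c1)=[CH2:1]`, and what has to be known at the start is which groups sit on its reacting atoms. The left side holds a four-membered ring of C1, C3, N6 and C8. C3 carries the methoxy group and a double bond to N6. C8 carries one hydrogen and a phenyl ring with a fluorine on it. C1 is a methylene group that links C8 to C3.

What has to change on the way to the right side? C1-C8 breaks, and the ring is lost. C1-C3 rises to a double bond, N6-C8 rises to a double bond, and C3-N6 drops to a single bond. The right side is an open chain with a methylene end on the carbon that bears the methoxy group.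

The step drawn here, read from left to right, is a four-electron ring opening of a 1-azetine.

The saddle point and the minima on both sides were optimised at B3LYP-D3(BJ)/def2-SVP, and each further level here is a single point on those geometries.

A sceptic wants three things settled. How high is the saddle point over the ring? Which side of the step lies lower in energy? And how far does each number differ from one level to the next?

The level is B3LYP-D3(BJ)/def2-SVP in the gas phase and the energies are given in electronic energy, unless something else is named; a barrier is counted from the reactant at its lowest located minimum.

For the opening of the ring, the calculation finds a barrier of 29.0 kcal/mol in electronic energy above the reactant at its lowest located minimum at B3LYP-D3(BJ)/def2-SVP in the gas phase. Between the ring and the open chain lies a reaction energy of -5.6 kcal/mol in electronic energy between the separate, relaxed molecules of the two sides at B3LYP-D3(BJ)/def2-SVP in the gas phase.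

What happens to these numbers when only the basis set is changed? On those geometries the calculation gives a barrier of 27.8 kcal/mol in electronic energy above the reactant at its lowest located minimum at B3LYP-D3(BJ)/def2-TZVP//B3LYP-D3(BJ)/def2-SVP in the gas phase. For the two sides, it yields a reaction energy of -6.2 kcal/mol in electronic energy between the separate, relaxed molecules of the two sides at B3LYP-D3(BJ)/def2-TZVP//B3LYP-D3(BJ)/def2-SVP in the gas phase. Going from B3LYP-D3(BJ)/def2-SVP to B3LYP-D3(BJ)/def2-TZVP//B3LYP-D3(BJ)/def2-SVP, in electronic energy in the gas phase, lowers the barrier, counted from the reactant at its lowest located minimum, by 1.1 kcal/mol.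

And when the basis set stays and another functional takes over? Now the step has a barrier of 32.9 kcal/mol in electronic energy above the reactant at its lowest located minimum at PBE0-D3(BJ)/def2-SVP//B3LYP-D3(BJ)/def2-SVP in the gas phase. Its two sides are separated by a reaction energy of 0.5 kcal/mol in electronic energy between the separate, relaxed molecules of the two sides at PBE0-D3(BJ)/def2-SVP//B3LYP-D3(BJ)/def2-SVP in the gas phase. Going from B3LYP-D3(BJ)/def2-SVP to PBE0-D3(BJ)/def2-SVP//B3LYP-D3(BJ)/def2-SVP, in electronic energy in the gas phase, raises the barrier, counted from the reactant at its lowest located minimum, by 3.9 kcal/mol.

One level remains, and its name differs from the geometry's own level in functional and in basis set alike. What does it give? The saddle point comes out with a barrier of 35.1 kcal/mol in electronic energy above the reactant at its lowest located minimum at ωB97X-D/6-311+G(d,p)//B3LYP-D3(BJ)/def2-SVP in the gas phase. The two sides stand at a reaction energy of 2.3 kcal/mol in electronic energy between the separate, relaxed molecules of the two sides at ωB97X-D/6-311+G(d,p)//B3LYP-D3(BJ)/def2-SVP in the gas phase. Going from B3LYP-D3(BJ)/def2-SVP to ωB97X-D/6-311+G(d,p)//B3LYP-D3(BJ)/def2-SVP, in electronic energy in the gas phase, raises the barrier, counted from the reactant at its lowest located minimum, by 6.1 kcal/mol.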